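`COC(=O)c1ccc(/[CH:1]=[CH:2]\[O:8][CH2:4][C:9]#[CH:7])cc1`

A: On C1 sits an aryl ring with a methyl ester group at the opposite ring position. Next to it, C2 carries O8, and O8 is joined to the methylene C4, which bears the alkyne C9-C7. The step as drawn: `COC(=O)c1ccc(/[CH:1]=[CH:2]\[O:8][CH2:4][C:9]#[CH:7])cc1>>COC(=O)c1ccc([C@H:1]([CH:7]=[C:9]=[CH2:4])[CH:2]=[O:8])cc1`.

B: Which bonds change?

A: C1-C7 forms and O8-C4 breaks. C2-O8 rises to a double bond, C4-C9 rises to a double bond, C9-C7 drops to a double bond, and C1-C2 drops to a single bond. At the transition state the reacting atoms form a ring of six atoms.

A: As drawn, from left to right, this step is a propargyl Claisen-type [3,3]-sigmatropic rearrangement to an allene.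

B: From the structures alone, what height would one expect?

A: The forecaster reasoned that this step would be harder than its allyl counterpart. It reasoned that the linear alkyne had to bend toward an allene geometry and that the developing allene would be less stabilized. It expected the aryl group on C1 to help a little.

B: And the overall energy change?

A: The forecaster argued that forming the carbonyl group should be strongly favorable. It expected two costs to erode much of that gain. Those costs would be the change from alkyne to allene and the lost conjugation between the ring and the double bond at C1.

B: What does the calculation say of the height?

A: What follows is electronic energy at ωB97M-V/def2-TZVP on geometries from B3LYP-D3(BJ)/def2-SVP in the gas phase wherever nothing else is named, with each barrier counted from the reactant at its lowest located minimum. The saddle point stands at a barrier of 33.4 kcal/mol in electronic energy above the reactant at its lowest located minimum at ωB97M-V/def2-TZVP//B3LYP-D3(BJ)/def2-SVP in the gas phase. The blind forecast of 30.0 kcal/mol for the barrier in electronic energy above the reactant at its lowest located minimum at ωB97M-V/def2-TZVP//B3LYP-D3(BJ)/def2-SVP in the gas phase was 3.4 kcal/mol too low.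

B: Take it through the kinds of energy. Zero-point energy?

A: That correction brings a barrier of 31.4 kcal/mol in electronic energy with zero-point energy above the reactant at its lowest located minimum at ωB97M-V/def2-TZVP//B3LYP-D3(BJ)/def2-SVP in the gas phase.

B: Enthalpy?

A: Here the calculation shows a barrier of 31.0 kcal/mol in enthalpy above the reactant at its lowest located minimum at ωB97M-V/def2-TZVP//B3LYP-D3(BJ)/def2-SVP in the gas phase.

B: Free energy?

A: The harmonic treatment yields a barrier of 33.8 kcal/mol in free energy (harmonic, 1 atm) above the reactant at its lowest located minimum at ωB97M-V/def2-TZVP//B3LYP-D3(BJ)/def2-SVP in the gas phase.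

B: What does the treatment of low modes after Grimme do?

A: Each vibration's entropy is placed between that of a harmonic oscillator and that of a free rotor, the softer the vibration the closer to the rotor, while zero-point energy and enthalpy stay harmonic. With it we have a barrier of 32.6 kcal/mol in free energy (low modes after Grimme, 1 atm) above the reactant at its lowest located minimum at ωB97M-V/def2-TZVP//B3LYP-D3(BJ)/def2-SVP in the gas phase.

B: And the standard state?

A: On the molar standard state the harmonic figure is a barrier of 33.8 kcal/mol in free energy (harmonic, 1 M) above the reactant at its lowest located minimum at ωB97M-V/def2-TZVP//B3LYP-D3(BJ)/def2-SVP in the gas phase. Its counterpart with the soft modes treated as above is a barrier of 32.6 kcal/mol in free energy (low modes after Grimme, 1 M) above the reactant at its lowest located minimum at ωB97M-V/def2-TZVP//B3LYP-D3(BJ)/def2-SVP in the gas phase.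

B: Where does the step end?

A: The path closes with a reaction energy in electronic energy between the minima at the two ends of the path at ωB97M-V/def2-TZVP//B3LYP-D3(BJ)/def2-SVP in the gas phase that comes to -18.6 kcal/mol. The optimising method itself has a reaction energy in electronic energy between the minima at the two ends of the path at B3LYP-D3(BJ)/def2-SVP in the gas phase that comes to -18.1 kcal/mol. A further count yields a reaction energy in electronic energy between the separate, relaxed molecules of the two sides at ωB97M-V/def2-TZVP//B3LYP-D3(BJ)/def2-SVP in the gas phase that comes to -19.4 kcal/mol. The blind forecast of -9.0 kcal/mol for the reaction energy in electronic energy between the separate, relaxed molecules of the two sides at ωB97M-V/def2-TZVP//B3LYP-D3(BJ)/def2-SVP in the gas phase was 10.4 kcal/mol too high.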